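Two bonds have to be broken in `C[n:4]1[n:7][n:5][c:8](-c2ccccc2Br)[n:2]1>>C[N-:4][N+:2]#[C:8]c1ccccc1Br.[N:7]#[N:5]`, C8-N5 and N4-N7, and no pair of atoms that is apart in the reactant has to be joined. As drawn, from left to right, this step is a loss of dinitrogen from a 2,5-disubstituted tetrazole to a nitrile imine. The reactant `C[n:4]1[n:7][n:5][c:8](-c2ccccc2Br)[n:2]1` is a five-membered ring of four nitrogen atoms and one carbon atom, read round the ring as N4, N7, N5, C8 and N2. N4 carries the methyl group. C8 carries a phenyl ring with a bromine atom on the ring carbon adjacent to the point of attachment. N7, N5 and N2 carry no substituent. N7 and N5 are neighbours in the ring, and each of them is one end of a bond named above: N5 is bonded to C8, and N7 is bonded to the methyl-bearing N4. Breaking both opens the ring and sets the N7 and N5 atoms free as a separate molecule, `N#N`, with a triple bond between them. The three remaining ring atoms stay joined as an open chain in `C[N-:4][N+:2]#[C:8]c1ccccc1Br`, running from N4 through N2 to C8. C8-N2 is drawn there as a triple bond, N2 bears a positive formal charge, and N4 bears a negative formal charge beside its methyl group. The two formal charges cancel, so this open product is neutral overall. The bromine atom and the methyl group are bystanders in the drawn change: no bond to either of them is altered. Barriers from the reactant at its lowest located minimum, in electronic energy, in the gas phase, on geometries optimised at B3LYP-D3(BJ)/def2-SVP. Between M06-2X/def2-TZVP and ωB97M-V/def2-TZVP this step's barrier moves by +1.1 kcal/mol: from 48.6 kcal/mol to 49.7 kcal/mol. The class's own record, 125 steps computed alike: a median move of +1.2 kcal/mol, eight of ten from +0.7 kcal/mol to +1.9 kcal/mol: this step lies inside that span. Add the class's median to a barrier at M06-2X/def2-TZVP: in eight of ten or more of these steps the sum lay within 0.7 kcal/mol of the barrier at ωB97M-V/def2-TZVP; on a next step of the class allow for as much. On this step itself 48.6 kcal/mol with the median added gives 49.8 kcal/mol, 0.1 kcal/mol from the 49.7 kcal/mol at ωB97M-V/def2-TZVP: within that allowance.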